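The forecaster thought at once of the silyl group as the thing to watch on this five-membered ring. The step as drawn is `F[C:5]1=[CH:8][CH:2]=[CH:1][C@H:7]1[SiH3:6]>>F[C@:5]1([SiH3:6])[CH:8]=[CH:2][CH:1]=[CH:7]1`.

As drawn, from left to right, this step is a [1,5]-sigmatropic shift of a silyl group around a cyclopentadiene ring.

Read off the drawing, Si6 stands on the saturated carbon C7 in the reactant and on C5, the carbon that bears fluorine, in the product. So Si6-C7 breaks and Si6-C5 forms. Around the ring, C7-C1 and C8-C2 rise to double bonds, while C5-C8 and C2-C1 drop to single bonds.

How high should the climb be? The forecaster reasoned that a long, polar silicon-carbon bond would make the silyl group an excellent migrator. It thought that silicon would expand its coordination in the bridging geometry. The ring at the saddle point was expected to look like a delocalized fragment. The forecaster argued that the inductive pull of fluorine would make C5 somewhat electron poor. It expected that pull to favour the approach of the electropositive silicon, and it concluded that the barrier should stay level or ease slightly.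

What should the saddle point look like? The forecaster judged that the product would be unlikely to be much more stable than the reactant. It reasoned that fluorine and silicon would share one saturated carbon there, and that fluorine would leave conjugation with the diene. It concluded that the transition state should be roughly central.

How long should the two partial bonds be? The forecaster pictured silicon bridging C7 and C5 almost symmetrically. It expected both partial bonds to be stretched beyond a normal single bond, and it guessed that Si6-C5 would be slightly longer than Si6-C7.

The calculation now takes up the height of the climb. Barriers are counted from the minimum at the reactant end of the path; unless something else is named they are given in electronic energy, in the gas phase, at PBE0-D3(BJ)/def2-TZVP//B3LYP-D3(BJ)/def2-SVP. The climb comes out as a 16.7 kcal/mol barrier in electronic energy above the minimum at the reactant end of the path at PBE0-D3(BJ)/def2-TZVP//B3LYP-D3(BJ)/def2-SVP in the gas phase. The blind forecast of 16.0 kcal/mol for the barrier in electronic energy above the minimum at the reactant end of the path at PBE0-D3(BJ)/def2-TZVP//B3LYP-D3(BJ)/def2-SVP in the gas phase lies 0.7 kcal/mol under the calculated value and counts as a hit.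

Next comes the saddle point itself, which carries a single imaginary frequency of 395i cm-1. The bond to C5 can be read from its end of the path, with an Si6-C5 distance of 1.95 Å at the product end of the path. The optimised saddle point has an Si6-C5 distance of 2.14 Å at the transition state. The forecast of 2.26 Å for Si6-C5 is 0.12 Å longer than the calculated value and counts as a hit.

The bond to C7 starts from an Si6-C7 distance of 1.92 Å at the reactant end of the path. At the saddle point the structure shows an Si6-C7 distance of 2.22 Å at the transition state. The forecast of 2.20 Å for Si6-C7 is 0.02 Å shorter than the calculated value and counts as a hit. Set side by side, Si6-C5 at the transition state, 2.14 Å, is shorter than Si6-C7, 2.22 Å. The guess that Si6-C5 would be slightly the longer of the two does not hold.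

How far have the bonds come at that point? For this question, charges are IAO charges and bond orders are Wiberg bond orders in the IAO basis, at B3LYP-D3(BJ)/def2-SVP. The two bonds to silicon appear as Si6-C5 with a bond order of 0.45 at the transition state and Si6-C7 with a bond order of 0.38. In the ring the calculation has C7-C1 with a bond order of 1.37 and C8-C2 with a bond order of 1.46. Beside them stand C5-C8 with a bond order of 1.27 and C2-C1 with a bond order of 1.42.

Along the path the bonds change in one stage. The two forming and breaking bonds have made 56% of their change in bond order on average at the transition state. The blind forecast that the transition state would be central holds: the transition state is central.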